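`COC(=O)[C@@H]1[C@@H]([N+](=O)[O-])[C@H:9]2[CH:5]=[N:4][C@:1]1(C)[N:3]=[N:8]2`

Which bonds have to be made and broken among the labelled atoms C1, N3, N4, C5, N8 and C9 in `COC(=O)[C@@H]1[C@@H]([N+](=O)[O-])[C@H:9]2[CH:5]=[N:4][C@:1]1(C)[N:3]=[N:8]2>>COC(=O)[C@@H]1[C@@H]([N+](=O)[O-])[CH:9]=[CH:5][N:4]=[C:1]1C.[N:8]#[N:3]`? As drawn, from left to right, this step is a retro-Diels-Alder loss of dinitrogen from the bicyclic adduct of an azine and an alkene.

You can read the reactant as two bridgehead carbons, C1 and C9, tied together by three bridges of two atoms each. What are the bridges? N3 and N8 form one, with a double bond between them, N3 on C1 and N8 on C9. N4 and C5 form the second, again with a double bond, N4 on C1 and C5 on C9. The third holds two saturated ring carbons: the one on C1 bears the methyl ester group, and the one on C9 bears the nitro group. And the bridgeheads themselves? C1 carries a methyl group, C9 a hydrogen.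

Now the changes. Two bonds break, C1-N3 and N8-C9, and no link between separate atoms is made. N3 and N8 leave as `[N:8]#[N:3]`, where N3-N8 rises to a triple bond. What happens in the remaining skeleton? C1-N4 rises to a double bond, C5-N4 drops to a single bond, and C9-C5 rises to a double bond. The product `COC(=O)[C@H]1[C:1](C)=[N:4][CH:5]=[CH:9][C@@H]1[N+](=O)[O-]` is a ring of six atoms, one of them nitrogen. C1 now bears the methyl group on its new double bond to N4, and C9 and C5 bear one hydrogen each.

The geometries come from B3LYP-D3(BJ)/def2-SVP; the barriers, electronic energies in the gas phase, count from the reactant at its lowest located minimum. +3.5 kcal/mol: by so much this step's barrier moves from B3LYP-D3(BJ)/def2-SVP, 6.1 kcal/mol, to ωB97M-V/def2-TZVP, 9.6 kcal/mol. For that change the class's median is +3.3 kcal/mol over 376 steps computed alike; eight of ten lie between +2.8 kcal/mol and +3.8 kcal/mol; this step lies inside that span. Take the barrier at B3LYP-D3(BJ)/def2-SVP of a next step computed alike and add the median of its class; the barrier at ωB97M-V/def2-TZVP should lie within 0.5 kcal/mol of that: the sum lay that near in eight of ten or more of the steps counted. If nothing is added, this step's barrier at B3LYP-D3(BJ)/def2-SVP is 3.5 kcal/mol off the one at ωB97M-V/def2-TZVP; the sum with the median, 9.4 kcal/mol, is 0.2 kcal/mol off, within the allowance. The 376 steps counted include this step.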